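Question: how does the ring of `O[C@@H:6]1[CH2:3][CH2:7][C@@H:4]1O` split into two molecules of `C=CO`, what does the saddle point look like, and how high is the barrier?

Read the drawn structures to begin with. The four ring atoms are C4, C7, C3 and C6. C4 and C6 are neighbours in the ring, and each bears a hydroxyl group and one hydrogen. C7 and C3 are plain methylene carbons, also neighbours. In the labelled reaction `O[C@H:4]1[CH2:7][CH2:3][C@H:6]1O>>O[CH:6]=[CH2:3].O[CH:4]=[CH2:7]` two opposite ring bonds are given up: C4-C6 breaks, and C7-C3 breaks. The other two ring bonds remain, and in the drawn products C4-C7 rises to a double bond, as C3-C6 rises to a double bond. No atom changes its partner otherwise, and the four reacting atoms make up the ring of the transition state.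

What would one expect from the structures alone? The forecaster reasoned that a cleavage of this kind should be strongly uneven between the two bonds. It reasoned that breaking the bond between the two oxygen-bearing carbons would put radical-like character next to oxygen lone pairs, whereas the methylene carbons would have no such help. The forecaster therefore expected C4-C6 to be very long at the transition state and C7-C3 to be stretched only a little beyond its ring value. For the energy, the forecaster argued that two carbon-carbon bonds would have to be cleaved nearly one at a time, and that the hydroxyl groups would ease this only in part.

The energies at B97-D3/def2-mSVP are electronic energies in the gas phase, each side as the set optimised it, the molecules of a side together as one complex: the energies and the saddle point come from the data set of Grambow, Pattanaik and Green, which checked that the motion of the imaginary mode fits the bonds that change and reports no path followed down from the saddle point. Ours, at B3LYP-D3(BJ)/def2-SVP on the set's geometries, are the bond orders (Wiberg, IAO basis), the IAO charges and any energy named at that level.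

The ring bonds of the reactant give the reference: the calculation gives C4-C6 at 1.56 Å in the reactant and C7-C3 at 1.55 Å. At the saddle point, C7-C3 at the transition state, 2.29 Å, is longer than C4-C6, 2.05 Å. On the bond between the hydroxyl-bearing carbons: the blind forecast of 2.55 Å for C4-C6 at the transition state came out 0.50 Å too long. On the bond between the methylene carbons: the forecast of 1.72 Å for C7-C3 came out 0.57 Å too short. On how far each has come: C4-C6 has made 62% of its change in bond order, and C7-C3 has made 74% of its change in bond order. On the two breaking bonds compared: the blind forecast that C4-C6 would be further along than C7-C3 at the transition state has the numbers leaning against it: they put C7-C3 ahead, though not by enough on every measure for a firm call. The two ring bonds that remain show C4-C7 with a bond order of 1.16 at the transition state and C3-C6 with a bond order of 1.22. As to where the transition state stands between the two sides, the saddle point is late.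

Now the energies. The calculation gives a barrier above the reactant that comes to 82.0 kcal/mol. On this height: the blind forecast of 57.0 kcal/mol for the barrier came out 25.0 kcal/mol too low. Between the two sides the calculation gives a 4.9 kcal/mol reaction energy. For the way back it gives a 77.1 kcal/mol reverse barrier above the products' complex. A second calculation, at the more reliable ωB97M-V/def2-TZVP//B3LYP-D3(BJ)/def2-SVP, gives this step a forward barrier of 94.9 kcal/mol and a reaction energy of +14.1 kcal/mol.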